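In the reactant `CCC[C@@H:9]([CH:8]=[CH2:2])[O:3][C:7](C)=[CH2:1]` the ether oxygen O3 joins two unsaturated fragments. On one side stands C7, which bears a methyl group and a double bond to the methylene C1. On the other side stands C9, which carries a propyl chain and the vinyl group made of C8 and the terminal C2. The six atoms C1, C7, O3, C9, C8 and C2 form an open chain whose two ends are methylene carbons. In the product `CCC/[CH:9]=[CH:8]\[CH2:2][CH2:1][C:7](C)=[O:3]` the bond C1-C2 forms and O3-C9 breaks. C7-O3 rises to a double bond, as does C9-C8, while C1-C7 drops to a single bond and C8-C2 drops to a single bond. At the transition state the reacting atoms form a ring of six atoms in a boat shape.

The forecaster reasoned that a boat arrangement should cost somewhat more than a chair. It thought that the methyl group on the enol carbon would matter little for the ring shape, and that the propyl chain would add to the cost in the boat. The barrier was therefore expected to lie above that of a plain chair rearrangement of this type. For the reaction energy the forecaster argued that trading a carbon-carbon double bond and a carbon-oxygen single bond for a carbonyl group and a new carbon-carbon single bond should release much energy. It reasoned that the cis alkene would trim this gain slightly.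

A convention comes before any value: barriers are counted from the reactant at its lowest located minimum; unless something else is named they are given in electronic energy, in the gas phase, at ωB97M-V/def2-TZVP//B3LYP-D3(BJ)/def2-SVP. On that footing the saddle point has a barrier of 35.4 kcal/mol in electronic energy above the reactant at its lowest located minimum at ωB97M-V/def2-TZVP//B3LYP-D3(BJ)/def2-SVP in the gas phase. As to the height, the blind forecast of 33.0 kcal/mol for the barrier in electronic energy above the reactant at its lowest located minimum at ωB97M-V/def2-TZVP//B3LYP-D3(BJ)/def2-SVP in the gas phase lies 2.4 kcal/mol under the calculated value. The calculation finds a reaction energy in electronic energy between the separate, relaxed molecules of the two sides at ωB97M-V/def2-TZVP//B3LYP-D3(BJ)/def2-SVP in the gas phase that comes to -18.7 kcal/mol. The blind forecast of -18.0 kcal/mol for the reaction energy in electronic energy between the separate, relaxed molecules of the two sides at ωB97M-V/def2-TZVP//B3LYP-D3(BJ)/def2-SVP in the gas phase lies 0.7 kcal/mol over the calculated value and counts as a hit.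

The same saddle point can be quoted in other kinds of energy. Zero-point energy is the vibrational energy that a molecule keeps even in its lowest vibrational state. For this correction, going from electronic energy to electronic energy with zero-point energy at B3LYP-D3(BJ)/def2-SVP in the gas phase lowers the barrier, counted from the reactant at its lowest located minimum, by 1.1 kcal/mol. One kind further, going from electronic energy to enthalpy at B3LYP-D3(BJ)/def2-SVP in the gas phase lowers the barrier, counted from the reactant at its lowest located minimum, by 1.5 kcal/mol. With the harmonic treatment, going from electronic energy to free energy (harmonic, 1 atm) at B3LYP-D3(BJ)/def2-SVP in the gas phase moves the barrier, counted from the reactant at its lowest located minimum, by 0.3 kcal/mol, which counts as about the same. When the low modes are handled after Grimme, the result is a barrier of 34.8 kcal/mol in free energy (low modes after Grimme, 1 atm) above the reactant at its lowest located minimum at ωB97M-V/def2-TZVP//B3LYP-D3(BJ)/def2-SVP in the gas phase. At the other standard state the step has a barrier of 34.8 kcal/mol in free energy (low modes after Grimme, 1 M) above the reactant at its lowest located minimum at ωB97M-V/def2-TZVP//B3LYP-D3(BJ)/def2-SVP in the gas phase.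

The starting point of the count is a separate matter. For this step the optimised path yields a barrier of 31.2 kcal/mol in electronic energy above the minimum at the reactant end of the path at ωB97M-V/def2-TZVP//B3LYP-D3(BJ)/def2-SVP in the gas phase.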